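Which groups sit at the reacting atoms? You can read them straight off the drawing: `CC(=O)[N-:1][N+:6](C)=[CH2:8].Cl[C:5]#[CH:2]>>CC(=O)[N:1]1[N:6](C)[CH2:8][CH:2]=[C:5]1Cl`. As drawn, from left to right, this step is a 1,3-dipolar cycloaddition of an azomethine imine to an alkyne. Start on the left with `[CH2:8]=[N+:6](C)[N-:1]C(C)=O`. N1 carries an acetyl group and the formal negative charge. Its neighbour N6 carries a methyl group and the formal positive charge, and N6 is double-bonded to C8, a methylene end with two hydrogens. What is the partner? It is `[CH:2]#[C:5]Cl`, chloroethyne: C5 bears the chlorine, C2 bears one hydrogen, and a triple bond joins them. Now turn to the right side. Here you have one neutral molecule, `CC(=O)[N:1]1[C:5](Cl)=[CH:2][CH2:8][N:6]1C`, and it bears no formal charges. It holds a five-membered ring of two nitrogens and three carbons, closed in the order N1, N6, C8, C2, C5. Which bonds are new? Two bonds form: C8-C2 joins the methylene end to the hydrogen-bearing alkyne carbon, and N1-C5 joins the acetyl-bearing nitrogen to the chlorine-bearing carbon. And which are gone? No pair of bonded atoms comes apart. C8-N6 drops to a single bond, and C2-C5, triple on the left, is a double bond on the right.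

By reaction energy is meant the difference between the separate, relaxed molecules of the two sides; both levels are run on one set of geometries, from B3LYP-D3(BJ)/def2-SVP; the energies are electronic, in the gas phase. This step's reaction energy reads -59.6 kcal/mol at M06-2X/def2-TZVP and -62.7 kcal/mol at ωB97M-V/def2-TZVP: a shift of -3.1 kcal/mol. Over 137 counted steps of this class, the shift has its median at -3.2 kcal/mol; -4.0 kcal/mol to -2.5 kcal/mol holds eight of ten; this step, one of those counted, lies inside that span. As to a further step of the class, the reaction energy at ωB97M-V/def2-TZVP is estimated as the one at M06-2X/def2-TZVP less 3.2 kcal/mol, usually to within 0.8 kcal/mol, that span's farthest reach from its median; it is the shift's spread that the margin measures: how near either level comes to the true value is another matter. For this step the rule yields -59.6 kcal/mol less 3.2 kcal/mol, that is -62.8 kcal/mol; the value computed at ωB97M-V/def2-TZVP is -62.7 kcal/mol; 0.1 kcal/mol apart, inside the margin.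

How often such an estimate holds was counted on some computed cases of the class; for further cases it may hold less often.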